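How high is the barrier of this cycloaddition, and how far does it change from one surrounding to another?

The ring in which the bonds change is the place to begin, and the reaction as drawn tells us which atoms belong to it: `C=C[C:9]#[N+:2][O-:8].COC(=O)[C:7](Cl)=[CH2:4]>>C=C[C:9]1=[N:2][O:8][C@@:7](Cl)(C(=O)OC)[CH2:4]1`. At the saddle point the reacting atoms form a ring of five atoms: C9, N2 and O8 from the nitrile oxide, C4 and C7 from the alkene.

Let us take the partners one at a time. The nitrile oxide `C=C[C:9]#[N+:2][O-:8]` offers a chain of three atoms. C9 is triply bonded to N2, N2 bears the formal positive charge, and O8 bears the formal negative charge. C9 also carries a vinyl group, which is drawn unchanged on the other side of the arrow. The alkene `[CH2:4]=[C:7](Cl)C(=O)OC` has two different ends: C4 is a methylene end, and C7 bears the chlorine and the ester group.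

Now read across the arrow, one atom at a time. C9 holds four bonds on each side: it gains a bond to C4 while C9-N2 drops to a double bond. C4 also holds four bonds on each side, as C4-C7 drops to a single bond. O8 holds one bond in the chain and two in the product, where it is drawn neutral. N2 holds four bonds in the chain and three in the product, and it is drawn neutral too. C7 ends up with four different neighbours: O8, the chlorine, the ester carbon and C4. The product `C=C[C:9]1=[N:2][O:8][C@@:7](Cl)(C(=O)OC)[CH2:4]1` therefore holds a five-membered ring with one carbon-nitrogen double bond, and the vinyl group stays on C9. At the saddle point between these structures, the ester carbonyl group is s-cis to the reacting C4-C7 double bond in the calculation.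

Each number in a solvent rests on single points at the gas-phase geometries, in electronic energy at B3LYP-D3(BJ)/def2-SVP, and is set against the gas phase; the barrier is counted from the complex of the two partners; up to 0.5 kcal/mol counts as about the same. For this saddle point the calculation gives a barrier of 11.8 kcal/mol in the gas phase. Acetonitrile lowers the barrier by 0.3 kcal/mol in the conductor-like model and lowers it by 0.4 kcal/mol in SMD: both count as about the same as in the gas phase. Toluene lowers the barrier by 0.2 kcal/mol in the conductor-like model and raises it by 0.1 kcal/mol in SMD: both count as about the same as in the gas phase. Acetonitrile and toluene leave the barrier about where the other does, 0.1 kcal/mol apart, both in the conductor-like model. The charges are IAO charges. The labelled atoms are C9, N2 and O8 of the nitrile oxide chain and C4 and C7 of the alkene; at them C9-C4 and O8-C7 form, C9-N2 drops to a double bond, and C4-C7 drops to a single bond. At the transition state the labelled atoms bear 0.12 e less charge, signs aside, than at the reactant end of the path. Of every 100 steps computed alike whose labelled atoms bear over 0.10 e less charge, signs aside, at the transition state, acetonitrile in the conductor-like model lowers the barrier in 31, leaves it about the same in 35 and raises it in 34: this step is one of the 35 with about the same barrier; in SMD acetonitrile leaves this step's barrier about the same.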